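Two different groups flank the reacting atoms in `O=C(C(F)(F)F)[C:8]#[N+:1][S-:3].O=S(=O)(c1ccc(Cl)cc1)[C:7]#[N:2]>>O=C(C(F)(F)F)[c:8]1[n:1][s:3][c:7](S(=O)(=O)c2ccc(Cl)cc2)[n:2]1`. C8 bears a carbonyl group whose other substituent is a trifluoromethyl group, and C8 is triple-bonded to N1, which in turn carries S3. N1 has a formal positive charge and S3 a formal negative charge. C7 bears a sulfonyl group with a chlorophenyl ring on its sulfur atom, and C7 is triple-bonded to N2. Both groups are still in place in the product, the carbonyl group on C8 and the sulfonyl group on C7.

As drawn, from left to right, this step is a 1,3-dipolar cycloaddition of a nitrile sulfide to a nitrile. Partner A is `O=C([C:8]#[N+:1][S-:3])C(F)(F)F`, which bears N1, S3 and C8, and partner B is `[N:2]#[C:7]S(=O)(=O)c1ccc(Cl)cc1`, which bears N2 and C7. The new bonds are C8-N2 and S3-C7, each joining one partner to the other. The product contains a five-membered ring of two nitrogen atoms, one sulfur atom and two carbon atoms. C8-N1 and N2-C7, drawn as triple bonds on the left, are ring bonds on the right.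

By bond order is meant the Wiberg bond order in the IAO basis, by charge the IAO charge, at B3LYP-D3(BJ)/def2-SVP. Several questions are now open. Which of the two new bonds has come further at the transition state? Which partner gives up electrons to the other? What does it cost to bend each partner into shape? How high is the barrier, and where does the step end?

The optimised transition state has 2.25 Å for C8-N2 and 2.54 Å for S3-C7 at the transition state. The path ends with C8-N2 measuring 1.37 Å at the product end of the path and S3-C7 measuring 1.74 Å. In terms of bond order, C8-N2 has covered 16% of the way to its product bond order at the transition state, and S3-C7 has covered 20% of the way to its product bond order. S3-C7 and C8-N2 are about equally far along at the transition state. The calculation also gives a synchronicity of 0.89 at the transition state. The bonds drawn as triple in the reactants stand at a C8-N1 bond order of 2.17 at the transition state and an N2-C7 bond order of 2.63. This is an early transition state, and along the path the bonds change in one stage.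

Now the flow of charge between the two molecules. Partner A has given up 0.14 e of charge at the transition state, and partner B has taken up 0.14 e of charge at the transition state. The terminal sulfur of partner A appears as S3 with a charge of 0.06 e at the reactant end of the path, beside S3 with a charge of 0.17 e at the transition state. The nitrogen of partner B appears as N2 with a charge of -0.19 e at the reactant end of the path, beside N2 with a charge of -0.24 e at the transition state.

The energies come next. Barriers are counted from the separated molecules; unless something else is named they are given in electronic energy, in the gas phase, at ωB97M-V/def2-TZVP//B3LYP-D3(BJ)/def2-SVP. Bending the two molecules into shape has its price, and the electronic distortion energy of partner B at B3LYP-D3(BJ)/def2-SVP in the gas phase, 4.4 kcal/mol, is smaller than that of partner A, 11.4 kcal/mol. Set against this cost, the computed contact between the bent molecules is an electronic interaction energy of -17.6 kcal/mol between the two distorted partners at the transition state at B3LYP-D3(BJ)/def2-SVP in the gas phase. For the step as a whole, the calculation finds a barrier of 2.2 kcal/mol in electronic energy above the separated molecules at ωB97M-V/def2-TZVP//B3LYP-D3(BJ)/def2-SVP in the gas phase. The step ends with a reaction energy of -69.4 kcal/mol in electronic energy between the separate, relaxed molecules of the two sides at ωB97M-V/def2-TZVP//B3LYP-D3(BJ)/def2-SVP in the gas phase.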